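In `C[C:2]1=[C:4](C2CCCC2)[CH2:3][C:9](=O)[O:7][CH2:5]1>>C[C:2]([C:4](C1CCCC1)=[CH2:3])=[CH2:5].O=[C:9]=[O:7]` a methyl group sits on C2 and a cyclopentyl group on C4, the two carbons of the ring double bond. Next to them lie two methylene carbons with only hydrogens on them: C3 is bonded to C4, and C5 is bonded to C2. C3 is also bonded to C9, the carbonyl carbon of the ester group, and C5 carries the ring oxygen O7, which is bonded to C9 and closes the ring. The starting material is a cyclic ester, and its six-membered ring holds five carbons and one oxygen.

Two ring bonds are cut in this step: C3-C9 breaks and C5-O7 breaks, and the ring comes apart into two molecules. One of them is carbon dioxide, built from C9, its carbonyl oxygen and O7, where O7-C9 rises to a double bond. The other is an open-chain diene: C3-C4 rises to a double bond, C2-C5 rises to a double bond, and C4-C2 drops to a single bond between them. C3 and C5 now stand as the methylene ends of that diene.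

The numbers of 36 reactions of our own computing, each, as drawn, a retro-hetero-Diels-Alder loss of carbon dioxide from a 3,6-dihydro-2-pyranone to a diene, stand together on a card (a summary in numbers, counted over reactions of one class) of this reaction's class; all of them start from a 3,6-dihydro-2-pyranone with groups at positions 4 and 5. At ωB97M-V/def2-TZVP//B3LYP-D3(BJ)/def2-SVP in the gas phase, all energies are electronic; a barrier counts from the minimum at the reactant end of the path. On the card the middle eight tenths of the barriers run from 35.6 kcal/mol to 48.6 kcal/mol, around a median of 44.0 kcal/mol. On its own members, one left out at a time, the card's estimate errs by 3.0 kcal/mol on the mean and stays within two kcal/mol for 58% of them. The estimate for this reaction is 44.0 kcal/mol: the median of the members beside it. 44.0 kcal/mol is the barrier from this reaction's own calculation. That lies inside the span of the card's middle eight tenths. Estimate and calculation agree to the tenth, where the card's mean error is 3.0 kcal/mol. At the saddle point, eight of ten of the card's reactions show C3-C9 at 1.69 Å to 1.80 Å; estimate 1.72 Å, calculation 1.73 Å; eight of ten of the card's reactions show C5-O7 at 2.17 Å to 2.26 Å; estimate 2.21 Å, calculation 2.25 Å.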